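`CC[C:2]#[N+:4][N-:5]C.c1ccc([C:3]#[CH:1])nc1`

The two reactions differ in one group: the substituent on C3 of the alkyne is 2-pyridyl in one member and tert-butyl in the other. The 2-pyridyl member is drawn as `CC[C:2]#[N+:4][N-:5]C.c1ccc([C:3]#[CH:1])nc1>>CC[c:2]1[n:4][n:5](C)[c:3](-c2ccccn2)[cH:1]1`, and the tert-butyl member as `CC[C:2]#[N+:4][N-:5]C.CC(C)(C)[C:3]#[CH:1]>>CC[c:2]1[n:4][n:5](C)[c:3](C(C)(C)C)[cH:1]1`. The partner `CC[C:2]#[N+:4][N-:5]C` appears in both. In each reaction C2-C1 forms between the ethyl-bearing carbon of that partner and the terminal alkyne carbon, and N5-C3 forms between the methyl-bearing nitrogen and the substituted alkyne carbon. These two new bonds close a ring of five atoms. The varied group stands directly on C3, an atom that gains a bond, whereas C1 carries a hydrogen in both members. What does this group do to the barrier? What happens at N5-C3 and at C2-C1 in the transition state, and where does each reaction end?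

For the energies, what follows is electronic energy at ωB97M-V/def2-TZVP on geometries from B3LYP-D3(BJ)/def2-SVP in the gas phase, with each barrier counted from the separated molecules, wherever nothing else is named. From the tert-butyl member to the 2-pyridyl member the barrier in electronic energy above the separated molecules at ωB97M-V/def2-TZVP//B3LYP-D3(BJ)/def2-SVP in the gas phase goes down by 3.6 kcal/mol, from 8.6 kcal/mol to 5.0 kcal/mol.

Each member has its own transition state to inspect. Bond orders are Wiberg bond orders in the IAO basis and charges are IAO charges, at B3LYP-D3(BJ)/def2-SVP. The transition state is early in both members. The group stands on C3. The bond to examine next is N5-C3, and then C2-C1, the new bond at the opposite alkyne carbon. For these two forming bonds, the two members are about the same in the mean share of their change in bond order that the two forming bonds have made, the charge on C2, the charge on C3 and the synchronicity, all at the transition state. A difference appears at N5, the nitrogen that bonds to C3: the charge on N5 at the transition state of the 2-pyridyl member, -0.22 e, is more positive than that at the transition state of the tert-butyl member, -0.26 e. Another difference sits at C1, the carbon that bonds to C2: the charge on C1 at the transition state of the tert-butyl member, -0.26 e, is more negative than that at the transition state of the 2-pyridyl member, -0.22 e.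

The products are `CCc1cc(-c2ccccn2)n(C)n1` and `CCc1cc(C(C)(C)C)n(C)n1`, each with the varied group on the ring carbon attached to the methyl-bearing nitrogen. For these end points, the reaction energy in electronic energy between the separate, relaxed molecules of the two sides at ωB97M-V/def2-TZVP//B3LYP-D3(BJ)/def2-SVP in the gas phase for the tert-butyl member, -110.3 kcal/mol, is higher than that for the 2-pyridyl member, -115.8 kcal/mol. One further pair of barriers closes the comparison: the barrier in electronic energy above the separated molecules at B3LYP-D3(BJ)/def2-SVP in the gas phase for the tert-butyl member, 4.6 kcal/mol, is higher than that for the 2-pyridyl member, 0.7 kcal/mol.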